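The bonds at issue in `FC(F)/[CH:6]=[CH:1]/[CH2:8][Si:4](F)(F)F>>FC(F)[C@H:6]([CH:1]=[CH2:8])[Si:4](F)(F)F` are Si4-C6, which has to form, and Si4-C8, which has to break. The step drawn here, read from left to right, is a 1,3-silyl shift of an allylsilane. The silicon atom with its three fluorines starts on the methylene carbon C8 and ends on C6, the carbon that carries the difluoromethyl group. The chain of C8, C1 and C6 stays intact, and the drawn double bond changes its place: C1-C6 drops to a single bond and C8-C1 rises to a double bond. C8 thus ends as the terminal carbon of a vinyl group on C6, and C6 ends as a stereocentre.

The saddle point and the minima on both sides were optimised at B3LYP-D3(BJ)/def2-SVP, and each other level named here is a single point on those structures. Two questions remain open. How high does the saddle point stand at the level of the optimisation? What does each further level give for this same step?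

The setting, unless another is named: electronic energy, B3LYP-D3(BJ)/def2-SVP, the gas phase, with a barrier measured from the reactant at its lowest located minimum. At the optimisation's own level, the calculation places the saddle point at a barrier of 45.3 kcal/mol in electronic energy above the reactant at its lowest located minimum at B3LYP-D3(BJ)/def2-SVP in the gas phase. Between the two ends of the step stands a 1.6 kcal/mol reaction energy in electronic energy between the reactant and the product, each at its lowest located minimum at B3LYP-D3(BJ)/def2-SVP in the gas phase.

Next in order of name comes B3LYP/def2-SVP, on the same basis set. The saddle point there carries a barrier of 46.8 kcal/mol in electronic energy above the reactant at its lowest located minimum at B3LYP/def2-SVP//B3LYP-D3(BJ)/def2-SVP in the gas phase. For the two ends, this single point yields a 2.9 kcal/mol reaction energy in electronic energy between the reactant and the product, each at its lowest located minimum at B3LYP/def2-SVP//B3LYP-D3(BJ)/def2-SVP in the gas phase. With B3LYP-D3(BJ)/def2-SVP as the reference, B3LYP/def2-SVP//B3LYP-D3(BJ)/def2-SVP gives a barrier, counted from the reactant at its lowest located minimum, that is 1.5 kcal/mol higher, in electronic energy in the gas phase.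

The remaining single point on the saddle point yields a barrier of 44.8 kcal/mol in electronic energy above the reactant at its lowest located minimum at M06-2X/6-311+G(d,p)//B3LYP-D3(BJ)/def2-SVP in the gas phase. The matching single points on the two minima yield a 2.7 kcal/mol reaction energy in electronic energy between the reactant and the product, each at its lowest located minimum at M06-2X/6-311+G(d,p)//B3LYP-D3(BJ)/def2-SVP in the gas phase. With B3LYP-D3(BJ)/def2-SVP as the reference, M06-2X/6-311+G(d,p)//B3LYP-D3(BJ)/def2-SVP moves the barrier, counted from the reactant at its lowest located minimum, by no more than 0.5 kcal/mol, in electronic energy in the gas phase: the two values count as about the same.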